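The groups beside the moving bond open this case, and the drawing gives them at once. `CC[c:10]1c(-c2nnc(C3(c4ccc(Cl)cc4Cl)CC3)s2)[n:5][c:1](-[c:9]2[c:2]([Cl:4])cc(Cl)c[cH:3]2)[n:7]1-[c:6]1ccc(Br)c[cH:11]1` The moving part is the bond C9-C1, which joins a dichlorophenyl ring to the imidazole carbon lying between the ring's two nitrogens. Around C9-C1, N7 bears an aryl ring, N5 is bare, C2 bears a chlorine and C3 bears a hydrogen. Farther out, the imidazole carries an ethyl group on the carbon bonded to N7 and a thiadiazole on the carbon bonded to N5. That thiadiazole in turn bears a cyclopropane ring, which holds a second dichlorophenyl ring. No bond forms or breaks: this is the passage of two joined aromatic rings through one plane. Going through the plane brings C2 past N5 and C3 past N7. The other way through the plane, with C2 facing N7, was not computed.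

The forecaster, shown only the drawing and the motion, judged this passage the easier of the two possible, as the alternative would drive the chlorine into the bromophenyl group. Even so, it saw a penalty at both edges: the chlorine meeting the lone pair of N5 at short range, and H3 pressing against the ipso carbon C6 and sitting over the pi face of the bromophenyl ring. It reasoned that this ring stays roughly perpendicular to the imidazole and offers little relief beyond a small twist of its own, though outward splaying and in-plane bending at C9-C1 would soften the peak. At the start, it supposed, the ortho chlorine and the neighbouring aryl group together push the dichlorophenyl ring well out of plane, keeping some conjugation and gaining a slight offset stacking between the adjacent rings. It then built the barrier from the lost stacking and the two edge contacts, minus the conjugation gained, and called the total moderate. It set aside the ethyl and thiadiazole groups as too remote to matter much.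

The calculation can now be set against that reasoning. Gas phase and electronic energy hold throughout, and the start of the turn is the zero. Trained on ωB97M-V/def2-TZVPD data, the neural network potential OrbMol v2 supplied geometries and energies; only one starting conformer was followed. Start and end differ by 0.0 kcal/mol and count as level. Between those points the turn passes over a barrier of 6.9 kcal/mol. The geometry at the summit comes next. At the top the twist of one ring against the other comes to 0°; it is about 80° at the outset and about 75° at the finish. The dihedral angle C2-C9-C1-N7 is 180° at the top. Take first the edge of the imidazole that carries the bare nitrogen. The nearest approach on that side is Cl4···N5 at 2.87 Å. Take next the edge that carries the bromophenyl ring. H3···C6 at 2.24 Å is the closest contact on its side at the top. N7-C6 turns as well on the way. Two readings at the hinge complete the picture. C9-C1 stays at 1.48 Å throughout. The angle C3-C9-C1 reads 121° at the top, against 120° at the outset and 120° at the finish. The two verdicts on the forecast remain. The forecast of 6.0 kcal/mol for the barrier was 0.9 kcal/mol too low. For the twist at the start the guess was 56°, about 24° too narrow.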